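Look at the two molecules as drawn, before any number comes in. In `Cl[C:1]#[N+:9][N-:4]c1ccccc1` a chain of three atoms does the reacting: C1 carries a chlorine, N9 sits in the middle, and N4 carries a phenyl ring. In `[CH2:5]=[CH:8]C(=O)C(F)(F)F` the reacting atoms are the two alkene carbons: C5 is a methylene end, and C8 carries the trifluoroacetyl group, a ketone carbonyl joined to a trifluoromethyl group.

What can happen when these two meet? Each end of the chain has to bond to one alkene carbon, and there are two ways to pair them. On the substituted carbon at carbon path, C1-C8 forms and N4-C5 forms, which gives `O=C([C@@H:8]1[CH2:5][N:4](c2ccccc2)[N:9]=[C:1]1Cl)C(F)(F)F`. On the substituted carbon at nitrogen path, C1-C5 forms and N4-C8 forms, which gives `O=C([C@H:8]1[CH2:5][C:1](Cl)=[N:9][N:4]1c1ccccc1)C(F)(F)F`. Notice what the names mean: the carbon bearing the acyl group ends up bonded to carbon on one path and to nitrogen on the other. Either product, as drawn, holds a five-membered ring. On both paths the bond between C5 and C8 drops to a single bond, and the bond between C1 and N9 drops to a double bond.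

What can the structures alone tell you? The forecaster reasoned that the phenyl-bearing molecule would be the electron donor and the ketone the acceptor. It thought that the filled orbital of the donor would have its largest lobe on C1. It reasoned that the empty orbital of the ketone would be concentrated on C5, and that C8 would carry much less. The forecaster argued that matching the largest lobes would form C1-C5 and would leave N4 to close onto C8. It mistakenly judged that the other pairing would match small lobes, when by its own ranking that pairing would match each large lobe with a small one. The forecaster expected that the substituted carbon at nitrogen path would have the lower barrier, and it guessed the size of the gap as well.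

What follows is electronic energy at ωB97M-V/def2-TZVP on geometries from B3LYP-D3(BJ)/def2-SVP in the gas phase wherever nothing else is named, with each barrier counted from the separated molecules. The blind forecast that the substituted carbon at nitrogen path would have the lower barrier holds: the barrier in electronic energy above the separated molecules at ωB97M-V/def2-TZVP//B3LYP-D3(BJ)/def2-SVP in the gas phase on the substituted carbon at nitrogen path, -3.8 kcal/mol, is lower than that on the substituted carbon at carbon path, -1.2 kcal/mol. Next, the size of the gap. The blind forecast of 3.5 kcal/mol for the gap by which the substituted carbon at nitrogen path would lie below the other, both barriers taken in electronic energy above the separated molecules at ωB97M-V/def2-TZVP//B3LYP-D3(BJ)/def2-SVP in the gas phase, came out 0.9 kcal/mol too large, which counts as a hit.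

Now walk along each path and see what its saddle point looks like. Bond orders are Wiberg bond orders in the IAO basis and charges are IAO charges, at B3LYP-D3(BJ)/def2-SVP. Take the pairing of C1 with C8 and N4 with C5. The optimised structure there has lengths of 2.43 Å for C1-C8 and 2.37 Å for N4-C5 at the transition state of the substituted carbon at carbon path. How far has each new bond come? N4-C5 and C1-C8 are about equally far along at the transition state of the substituted carbon at carbon path. Turn to the pairing of C1 with C5 and N4 with C8. Its saddle point has lengths of 2.46 Å for C1-C5 and 2.74 Å for N4-C8 at the transition state of the substituted carbon at nitrogen path. And where do the two saddle points stand between reactants and products? The transition state is early in both paths.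

Which path does the calculation favour, then? The substituted carbon at nitrogen path is favoured over the substituted carbon at carbon path, of the paths computed. By what margin? The barrier in electronic energy above the separated molecules at ωB97M-V/def2-TZVP//B3LYP-D3(BJ)/def2-SVP in the gas phase of the substituted carbon at carbon path lies 2.6 kcal/mol above that of the substituted carbon at nitrogen path.

What separates the two transition states, atom by atom? Start at the carbon bearing the chlorine. The charge on C1 at the transition state of the substituted carbon at carbon path, -0.05 e, is more positive than that at the transition state of the substituted carbon at nitrogen path, -0.08 e. Move along to the nitrogen bearing the phenyl ring, and the charge on N4 at the transition state of the substituted carbon at nitrogen path, -0.15 e, and that at the transition state of the substituted carbon at carbon path, -0.16 e, are about the same.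

Now look at the two products themselves. The reaction energy in electronic energy between the separate, relaxed molecules of the two sides at ωB97M-V/def2-TZVP//B3LYP-D3(BJ)/def2-SVP in the gas phase on the substituted carbon at nitrogen path, -72.9 kcal/mol, is lower than that on the substituted carbon at carbon path, -71.4 kcal/mol.

One more pair of barriers remains, from the method that supplied the geometries. The barrier in electronic energy above the separated molecules at B3LYP-D3(BJ)/def2-SVP in the gas phase on the substituted carbon at nitrogen path, -9.0 kcal/mol, is lower than that on the substituted carbon at carbon path, -5.9 kcal/mol.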